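Notes to self on this nitrile sulfide step. Start from the drawing. In `c1ccc([C:2]#[N+:6][S-:4])cc1` a phenyl ring sits on C2. C2 is drawn with a triple bond to N6, N6 carries the formal plus charge, and S4, bonded to N6 alone, carries the formal minus charge. The reacting chain runs C2, N6, S4, with the phenyl ring at one terminus and no group on the other. In `CC/[CH:5]=[CH:1]\C` the double bond C5-C1 has an ethyl group on C5 and a methyl group on C1, and each of these two carbons holds one hydrogen.

On the right stands `CC[C@H:5]1[C:2](c2ccccc2)=[N:6][S:4][C@H:1]1C`. Here C2 still bears the phenyl ring, C5 still bears the ethyl group and C1 still bears the methyl group. The phenyl carbon C2 is now bonded to the ethyl carbon C5, and S4 to the methyl carbon C1. Two bonds form, C2-C5 and S4-C1. C5-C1 drops to a single bond. C2-N6 is drawn triple on the left and double on the right. The formal charges on N6 and S4 are gone on the right, and C5 and C1 are drawn as stereocentres there. The molecule on the right holds a five-membered ring. Read round it: C5, C2, N6, S4, C1.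

As drawn, from left to right, this step is a 1,3-dipolar cycloaddition of a nitrile sulfide to an alkene.

Along the path the bonds change in one stage. Energies and bond orders come from the calculation from here on. Two conventions for these notes: here the level is B3LYP-D3(BJ)/def2-SVP in the gas phase, energies are told in electronic energy and a barrier is measured from the complex of the two partners, save where something else is named, and bond orders are Wiberg bond orders in the IAO basis.

C2-C5 and S4-C1 are the distances to watch: 25% of the way along the stretch of the path in which the bonds change, the electronic energy at B3LYP-D3(BJ)/def2-SVP in the gas phase lies 13.2 kcal/mol above the complex of the two partners; C2-C5 measures 2.40 Å (bond order 0.17), S4-C1 measures 2.83 Å (0.15).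

Where does the transition state lie? The transition state is reached at 36% of the stretch of the path in which the bonds change. How high is it? The step has a barrier that comes to 14.2 kcal/mol above the complex of the two partners, in electronic energy at B3LYP-D3(BJ)/def2-SVP in the gas phase. Beside it stands a barrier that comes to 17.5 kcal/mol above the complex of the two partners, in electronic energy at ωB97M-V/def2-TZVP//B3LYP-D3(BJ)/def2-SVP in the gas phase. How far have the two forming bonds come at that point? At the transition state the two forming bonds stand, on average, at 28% of their change in bond order; under 40% counts as early and over 60% as late, so it is early; the per cent of the stretch measures something else, the place on the way.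

Now C2-C5 and S4-C1 once again: 97% of the way along the stretch of the path in which the bonds change, the electronic energy at B3LYP-D3(BJ)/def2-SVP in the gas phase lies 21.3 kcal/mol below the complex of the two partners; C2-C5 measures 1.59 Å (bond order 0.94), S4-C1 measures 2.13 Å (0.86). At 97% of that stretch the path is not yet at its end: the energy there lies 13.2 kcal/mol above the minimum at the product end of the path. The step comes out with a reaction energy of -34.5 kcal/mol between the minima at the two ends of the path, in electronic energy at B3LYP-D3(BJ)/def2-SVP in the gas phase. On the same geometries the more reliable ωB97M-V/def2-TZVP gives this step a reaction energy of -44.1 kcal/mol.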